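On the left of `F[CH2:2]/[CH:3]=[CH:6]\[CH:7]=[CH:1]\c1ccccc1>>F/[CH:2]=[CH:3]/[CH:6]=[CH:7]\[CH2:1]c1ccccc1`, C2 carries the fluorine atom and H2, and C1 at the other end of the chain carries the phenyl ring. Between them stand C3, C6 and C7, and the drawn double bonds are C3-C6 and C7-C1. The step drawn here, read from left to right, is a [1,5]-sigmatropic hydrogen shift. Comparing the two sides of the arrow, the H2-C2 bond breaks and the H2-C1 bond forms. C2-C3 rises to a double bond and C6-C7 rises to a double bond; C3-C6 drops to a single bond and C7-C1 drops to a single bond. On the right, the ring stands on the saturated carbon C1, and the fluorine atom stands on C2 of a new double bond.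

The forecaster pictured the hydrogen bridging C2 and C1 in one concerted transfer. It reasoned that a carbon-hydrogen bond would have to weaken while the pi system reorganised. The forecaster judged that nothing in the chain would force an unfavourable geometry. It thought that the phenyl group and the fluorine atom would each have a weak effect on the transfer. The forecaster reasoned that the product would lose the conjugation of the ring with the diene and would gain a vinylic fluorine. It concluded that the loss should outweigh the gain, so the step should end uphill.

How high is the climb? What follows is electronic energy at ωB97M-V/def2-TZVP on geometries from B3LYP-D3(BJ)/def2-SVP in the gas phase, with each barrier counted from the reactant at its lowest located minimum, wherever nothing else is named. The hydrogen shift faces a barrier of 36.0 kcal/mol above the reactant at its lowest located minimum, in electronic energy at ωB97M-V/def2-TZVP//B3LYP-D3(BJ)/def2-SVP in the gas phase. On this height, the blind forecast of 34.0 kcal/mol for the barrier in electronic energy above the reactant at its lowest located minimum at ωB97M-V/def2-TZVP//B3LYP-D3(BJ)/def2-SVP in the gas phase came out 2.0 kcal/mol too low, which counts as a hit. A second starting point is available, and from it the calculation shows a barrier of 34.7 kcal/mol above the minimum at the reactant end of the path, in electronic energy at ωB97M-V/def2-TZVP//B3LYP-D3(BJ)/def2-SVP in the gas phase.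

The level of theory is the next thing to vary. Level after level on the same structures (the saddle point and the minima on both sides, from B3LYP-D3(BJ)/def2-SVP), the barrier in electronic energy above the reactant at its lowest located minimum in the gas phase reads 34.7 kcal/mol at B3LYP-D3(BJ)/def2-SVP, 36.4 kcal/mol at M06-2X/6-311+G(d,p), 32.5 kcal/mol at PBE0-D3(BJ)/def2-SVP, 35.5 kcal/mol at ωB97X-D/def2-TZVP and 36.0 kcal/mol at ωB97M-V/def2-TZVP. Set against the geometry's own level, from B3LYP-D3(BJ)/def2-SVP to M06-2X/6-311+G(d,p)//B3LYP-D3(BJ)/def2-SVP the barrier, counted from the reactant at its lowest located minimum, rises by 1.7 kcal/mol; both barriers are in electronic energy in the gas phase. In the next comparison, from B3LYP-D3(BJ)/def2-SVP to PBE0-D3(BJ)/def2-SVP//B3LYP-D3(BJ)/def2-SVP the barrier, counted from the reactant at its lowest located minimum, falls by 2.2 kcal/mol; both barriers are in electronic energy in the gas phase. The third comparison concerns a range-separated functional: from B3LYP-D3(BJ)/def2-SVP to ωB97X-D/def2-TZVP//B3LYP-D3(BJ)/def2-SVP the barrier, counted from the reactant at its lowest located minimum, moves by 0.8 kcal/mol: the two values count as about the same; both barriers are in electronic energy in the gas phase.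

A surrounding continuum is the last variation. With the first medium, at B3LYP-D3(BJ)/def2-SVP, in electronic energy, a conductor-like polarizable continuum model of acetonitrile in place of the gas phase moves the barrier, counted from the reactant at its lowest located minimum, by 0.4 kcal/mol: the two values count as about the same; at B3LYP-D3(BJ)/def2-SVP, in electronic energy, the SMD (solvation model based on density) continuum model of acetonitrile in place of the gas phase moves the barrier, counted from the reactant at its lowest located minimum, by 0.5 kcal/mol: the two values count as about the same. With the second medium, at B3LYP-D3(BJ)/def2-SVP, in electronic energy, a conductor-like polarizable continuum model of toluene in place of the gas phase moves the barrier, counted from the reactant at its lowest located minimum, by 0.2 kcal/mol: the two values count as about the same; at B3LYP-D3(BJ)/def2-SVP, in electronic energy, the SMD (solvation model based on density) continuum model of toluene in place of the gas phase moves the barrier, counted from the reactant at its lowest located minimum, by 0.3 kcal/mol: the two values count as about the same.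

The step leads to the product, and the calculation ends on a 0.8 kcal/mol reaction energy between the reactant and the product, each at its lowest located minimum, in electronic energy at ωB97M-V/def2-TZVP//B3LYP-D3(BJ)/def2-SVP in the gas phase. The blind forecast of 2.0 kcal/mol for the reaction energy in electronic energy between the reactant and the product, each at its lowest located minimum at ωB97M-V/def2-TZVP//B3LYP-D3(BJ)/def2-SVP in the gas phase came out 1.2 kcal/mol too high, which counts as a hit. The path itself spans a 1.9 kcal/mol reaction energy between the minima at the two ends of the path, in electronic energy at ωB97M-V/def2-TZVP//B3LYP-D3(BJ)/def2-SVP in the gas phase. The geometry's own level gives a 2.9 kcal/mol reaction energy between the minima at the two ends of the path, in electronic energy at B3LYP-D3(BJ)/def2-SVP in the gas phase.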